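`O=c1o[cH:5][cH:6][cH:2][c:4]1C(F)(F)F.c1csc([C:1]#[CH:3])c1`

The bonds to account for are C4-C3 and C5-C1, both new on the product side of `O=c1o[cH:5][cH:6][cH:2][c:4]1C(F)(F)F.c1csc([C:1]#[CH:3])c1>>O=C1O[C@H:5]2[CH:6]=[CH:2][C@:4]1(C(F)(F)F)[CH:3]=[C:1]2c1cccs1`; as drawn, no bond breaks outright.

As drawn, from left to right, this step is a Diels-Alder reaction of a 2-pyrone with an alkyne.

What are the two molecules on the left? `O=c1o[cH:5][cH:6][cH:2][c:4]1C(F)(F)F` is a six-membered lactone ring with five carbons and one oxygen, and its two ring double bonds are C6-C5 and C4-C2. `[CH:3]#[C:1]c1cccs1` is a terminal alkyne whose triple bond is C3-C1.

What sits at the four reacting atoms? C4 bears the trifluoromethyl group and stands next to the carbonyl carbon. C5 bears a hydrogen and is bound to the ring oxygen. C1 bears the thiophene ring, joined through the thiophene carbon next to sulfur, and C3 bears a hydrogen. The trifluoromethyl-bearing C4 is therefore joined to the hydrogen-bearing end of the alkyne, and C5 to the thiophene-bearing end.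

What is the one molecule on the right? `O=C1O[C@H:5]2[CH:6]=[CH:2][C@:4]1(C(F)(F)F)[CH:3]=[C:1]2c1cccs1` is a bridged bicycle with C4 and C5 as its bridgeheads, both drawn as stereocentres. Three bridges of two atoms each link them: the carbonyl carbon with the ring oxygen, C2 with C6, and C3 with C1. The new carbon ring runs through C4, C3, C1, C5, C6 and C2 and has six members.

Which drawn bonds change their order? C6-C5 drops to a single bond, and C4-C2 drops to a single bond. C2-C6 rises to a double bond. C3-C1 drops to a double bond.

In this class two molecules become one; a reaction energy here is the product side's energy less the reactant side's, taken between the separate, relaxed molecules of the two sides; energies, geometries and harmonic frequencies alike come from B3LYP-D3(BJ)/def2-SVP, gas phase.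

This step's reaction energy: -37.9 kcal/mol in electronic energy, -34.2 kcal/mol with zero-point energy; the correction is +3.7 kcal/mol.

Zero-point energy is what vibrations hold even at absolute zero; two molecules end as one, so free motion has turned into further vibrations, and the product side holds more zero-point energy.

Class aside, over 22,029 computed steps in which two molecules become one, none larger than 28 non-hydrogen atoms, the corrections have their median at +4.5 kcal/mol; +3.4 kcal/mol to +5.6 kcal/mol holds four in five; where no class is known, add 4.5 kcal/mol to the electronic reaction energy and keep a margin of 1.1 kcal/mol. That margin comes from the classes counted, most of them cycloadditions, and holds less often outside them.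

Counting this class alone, 389 steps give a median correction of +4.1 kcal/mol, four in five between +3.7 kcal/mol and +4.6 kcal/mol; this step's own correction lies at the lower end of that range.

On a further step of the class the estimate of the reaction energy with zero-point energy is its electronic reaction energy plus 4.1 kcal/mol, give or take 0.5 kcal/mol, as far as that range reaches from the median; the margins told here describe the correction's spread, not the reaction energy's accuracy.

The coarser rule, worked on this step, gives -33.4 kcal/mol where the calculation has -34.2 kcal/mol: 0.8 kcal/mol apart, inside the coarser rule's margin of 1.1 kcal/mol.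

Worked with the class's median, -37.9 kcal/mol plus 4.1 kcal/mol comes to -33.8 kcal/mol, 0.4 kcal/mol from the computed -34.2 kcal/mol, inside the class's margin of 0.5 kcal/mol; of the two the class's rule lands nearer.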